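Formyl member: `Clc1ccc([N:2]=[N+:1]=[N-:4])cc1.O=C[CH:9]=[CH2:3]>>O=C[C@H:9]1[N:4]=[N:1][N:2](c2ccc(Cl)cc2)[CH2:3]1`

Methyl member: `Clc1ccc([N:2]=[N+:1]=[N-:4])cc1.C[CH:9]=[CH2:3]>>C[C@@H:9]1[N:4]=[N:1][N:2](c2ccc(Cl)cc2)[CH2:3]1`

Read from left to right, both reactions drawn here are of one class: each is a 1,3-dipolar cycloaddition of an azide to an alkene.

Single change between the two structures: the group on C9, formyl in the formyl member, methyl in the methyl member. C9 is an alkene carbon and one of the atoms that takes a new bond, so the changed group sits directly on a reacting atom. The alkene is propenal in the formyl member and propene in the methyl member; its other carbon, C3, is a bare methylene end. The azide is the same molecule in both: a benzene ring with chlorine at one end and N2 at the opposite position, then the chain N2, N1, N4, drawn with a positive charge on N1 and a negative charge on N4. Two bonds form, the same in both members: N2-C3 and N4-C9. No bond breaks. C3-C9 drops to a single bond, and N2-N1 drops to a single bond. Each product is a five-membered ring of C9, N4, N1, N2 and C3, with no formal charges. N2 carries the chlorophenyl ring, the ring's double bond joins N1 and N4, and C9, now bonded to N4, keeps the formyl group or the methyl group.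

The barriers are given in electronic energy, in the gas phase; a gap is called only where it is larger than 1.0 kcal/mol; a barrier means, for both members, the height above the separated molecules; the energies at both levels rest on the geometries optimised at B3LYP-D3(BJ)/def2-SVP. At B3LYP-D3(BJ)/def2-SVP one finds a barrier of 10.8 kcal/mol for the formyl member and of 13.8 kcal/mol for the methyl member: the two lie 3.0 kcal/mol apart, and the formyl member has the lower barrier. The formyl member comes to a barrier of 14.9 kcal/mol at B3LYP-D3(BJ)/def2-TZVP, the methyl member to one of 17.2 kcal/mol: the formyl member has the lower barrier, by 2.3 kcal/mol. Set against B3LYP-D3(BJ)/def2-SVP, B3LYP-D3(BJ)/def2-TZVP moves the formyl member's barrier by +4.1 kcal/mol and the methyl member's by +3.4 kcal/mol; taken as the methyl member's barrier less the formyl member's, the gap is +3.0 kcal/mol at B3LYP-D3(BJ)/def2-SVP and +2.3 kcal/mol at B3LYP-D3(BJ)/def2-TZVP, a move of 0.7 kcal/mol. Across 837 counted pairs of 758 reactions in this class, the sizes of the moves have these medians: 4.2 kcal/mol for a barrier, 0.5 kcal/mol for a gap; for eight of ten gaps the move is 1.0 kcal/mol or less; of the 487 pairs with a called gap at B3LYP-D3(BJ)/def2-SVP the order is the same at B3LYP-D3(BJ)/def2-TZVP for 395, the other way round for none and too close to call for 92; this pair is among those counted. When a further pair of the class is taken up, what the gap is at B3LYP-D3(BJ)/def2-SVP serves as the estimate at B3LYP-D3(BJ)/def2-TZVP, and eight of ten stay within 1.0 kcal/mol of that; a barrier by itself moves by 4.2 kcal/mol in the median, at least twice as far as a gap (0.5 kcal/mol); these numbers are on the change of level alone, not on how true either level is. Worked on this pair: a move of 0.7 kcal/mol, within the allowance of 1.0 kcal/mol; the formyl member has the lower barrier at B3LYP-D3(BJ)/def2-SVP and at B3LYP-D3(BJ)/def2-TZVP alike: the order holds.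

How often such an estimate holds was counted on some computed cases of the class; for further cases it may hold less often.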